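`C/[CH:8]=[CH:4]\O.[H]/N=[C:3](/C)[N:2](C)O`

Which bonds have to be made and which broken among C3-C8, N2-C4 and N2-C3 in `C/[CH:8]=[CH:4]\O.[H]/N=[C:3](/C)[N:2](C)O>>[H]/N=[C:3](/C)[CH:8](C)[CH:4](O)[N:2](C)O`? The steps classed with this one are steps that start from two molecules, taken from a public data set and computed anew; they share one pattern of bonds with it: a carbon-carbon bond forms, a carbon-nitrogen bond forms, a carbon-nitrogen bond breaks and a carbon-carbon double bond becomes a single bond. The sorting looks at the changing bonds and at which of them share an atom, at nothing beyond in the molecules; the members hold up to 10 non-hydrogen atoms.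

What are the two molecules? One is an enol. Its double bond joins C8 and C4; C8 carries a methyl group and a hydrogen, C4 carries a hydroxyl group and a hydrogen, and the methyl and the hydroxyl stand on the same side of the double bond as drawn. The other is an amidine. Its carbon C3 carries a methyl group, a double bond to an imine nitrogen with one hydrogen, and a single bond to N2. N2 carries a methyl group and a hydroxyl group besides.

Which atom meets which? C3 and N2 are neighbours in the amidine, C8 and C4 are neighbours in the enol. C3-C8 forms and N2-C4 forms. N2-C3 breaks. C4-C8 drops to a single bond. At the saddle point the reacting atoms make up a ring of four atoms.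

What is new in the product? It is an open chain in which the two enol carbons stand between C3 and N2. C3 now bears C8 in the place of N2, and N2 now bears C4 in the place of C3. C8 bears C3, its methyl group and its hydrogen, and C4 bears N2 beside its hydroxyl group and its hydrogen. Both are now saturated carbons, drawn with no configuration given.

Geometries from B3LYP-D3(BJ)/def2-SVP; on them electronic energies in the gas phase, barriers from the separated molecules. Between B3LYP-D3(BJ)/def2-SVP and ωB97M-V/def2-TZVP this step's barrier moves by +5.3 kcal/mol: from 48.4 kcal/mol to 53.7 kcal/mol. In its class, 217 steps computed alike, the same change comes to +3.7 kcal/mol in the median and to between +2.1 kcal/mol and +5.5 kcal/mol in eight of ten: this step lies inside that span. A next step of this class computed alike: its barrier at B3LYP-D3(BJ)/def2-SVP plus the class's median, give or take 1.8 kcal/mol, is what to expect at ωB97M-V/def2-TZVP: it held in eight of ten or more of these steps. Left as it stands, this step's 48.4 kcal/mol at B3LYP-D3(BJ)/def2-SVP lies 5.3 kcal/mol from its barrier at ωB97M-V/def2-TZVP; with the median added the sum reads 52.1 kcal/mol and misses by 1.6 kcal/mol: within the allowance. This step is one of the 217 steps counted.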